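In `C[SiH:8](C)[CH2:2][C:4](C1CCC1)=[O:9]>>C[SiH:8](C)[O:9][C:4](C1CCC1)=[CH2:2]`, which bonds have to be made and broken among Si8, C2, C4 and O9?

The step drawn here, read from left to right, is a 1,3-shift of a silyl group from carbon to oxygen.

One bond forms and one breaks: Si8-O9 forms and Si8-C2 breaks. Among the same atoms, C2-C4 rises to a double bond and C4-O9 drops to a single bond.

Let us go through the structures patiently, starting with the reactant, `C[SiH:8](C)[CH2:2][C:4](C1CCC1)=[O:9]`. It is a ketone. C4 is the carbonyl carbon, with a double bond to O9 and single bonds to C2 and to a cyclobutyl group. The cyclobutyl group is a ring of four carbons joined by single bonds. None of the bonds in that group stands among those that change. C2 is a methylene carbon: it bears two hydrogens and is bonded to C4 and to Si8. Si8 has four neighbours as drawn: two methyl groups, one hydrogen and C2. Together, these atoms make a chain, with Si8 bonded to C2, C2 bonded to C4 and C4 bonded to O9. In the reactant, Si8 and O9 are the two ends of that chain, with no bond between them. C2 holds Si8 on the left of the arrow, O9 holds it on the right, and C4 stands between those two atoms.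

The product, `C[SiH:8](C)[O:9][C:4](C1CCC1)=[CH2:2]`, is a silyl enol ether. New in it are the Si8-O9 bond and the C2-C4 double bond. O9 now bears Si8 and C4 through single bonds, and C2 is a methylene end bearing its two hydrogens. Reactant and product hold the same atoms, and no atom carries a formal charge in either structure.

Counted from the reactant at its lowest located minimum; in this class one molecule passes through the saddle point; all at B3LYP-D3(BJ)/def2-SVP in the gas phase, the geometries and harmonic frequencies too.

Vibrations keep half a quantum each even at absolute zero: the zero-point energy; its change on the way to the saddle point goes into the barrier.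

In electronic energy 34.3 kcal/mol, with zero-point energy 33.6 kcal/mol: this reaction's correction comes to -0.7 kcal/mol.

135 reactions of the class are counted: their median correction is -1.0 kcal/mol, and four of five run from -1.2 kcal/mol to -0.8 kcal/mol.

For a further reaction of the class: its electronic barrier less 1.0 kcal/mol, margin 0.2 kcal/mol: enough in at least four of five counted reactions.

Here: 34.3 kcal/mol less 1.0 kcal/mol leaves 33.3 kcal/mol, against 33.6 kcal/mol computed: 0.3 kcal/mol apart, outside the margin.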